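`CS(=O)(=O)[N:6]=[N+:2]=[N-:3].CC[C:5]#[C:7]C`

In the azide, the end nitrogen N6 carries a methanesulfonyl group and the other end nitrogen N3 carries no substituent, while in the alkyne C5 bears an ethyl group and C7 a methyl group. The reaction as drawn is `CS(=O)(=O)[N:6]=[N+:2]=[N-:3].CC[C:5]#[C:7]C>>CC[c:5]1[n:3][n:2][n:6](S(C)(=O)=O)[c:7]1C`. Bond N6-C7 forms and bond N3-C5 forms in the same step. The product is a ring of five atoms, three nitrogens and two carbons. The step drawn here, read from left to right, is a 1,3-dipolar cycloaddition of an azide to an alkyne.

The forecaster reasoned that the methanesulfonyl group should make the azide a better electrophilic partner and bring the barrier down. It reasoned that the alkyl groups on both alkyne carbons should push the barrier back up. The forecaster argued that swapping two pi interactions for two sigma bonds and the delocalised sextet of the triazole should make the step run downhill.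

Unless something else is named, an energy here is an electronic energy at ωB97M-V/def2-TZVP on geometries from B3LYP-D3(BJ)/def2-SVP in the gas phase and a barrier is counted from the separated molecules. For the saddle point, the calculation finds a barrier that comes to 19.1 kcal/mol in electronic energy above the separated molecules at ωB97M-V/def2-TZVP//B3LYP-D3(BJ)/def2-SVP in the gas phase. The blind forecast of 23.0 kcal/mol for the barrier in electronic energy above the separated molecules at ωB97M-V/def2-TZVP//B3LYP-D3(BJ)/def2-SVP in the gas phase was 3.9 kcal/mol too high.

The same saddle point carries other numbers as the kind of energy changes. Zero-point energy is the vibrational energy that a molecule retains in its lowest vibrational level. Including it gives a barrier that comes to 19.9 kcal/mol in electronic energy with zero-point energy above the separated molecules at ωB97M-V/def2-TZVP//B3LYP-D3(BJ)/def2-SVP in the gas phase. Next in line is enthalpy, with a barrier that comes to 19.5 kcal/mol in enthalpy above the separated molecules at ωB97M-V/def2-TZVP//B3LYP-D3(BJ)/def2-SVP in the gas phase. Free energy brings a barrier that comes to 33.2 kcal/mol in free energy (harmonic, 1 atm) above the separated molecules at ωB97M-V/def2-TZVP//B3LYP-D3(BJ)/def2-SVP in the gas phase. The treatment of the low modes leads to a barrier that comes to 33.5 kcal/mol in free energy (low modes after Grimme, 1 atm) above the separated molecules at ωB97M-V/def2-TZVP//B3LYP-D3(BJ)/def2-SVP in the gas phase. A change of standard state gives a barrier that comes to 31.3 kcal/mol in free energy (harmonic, 1 M) above the separated molecules at ωB97M-V/def2-TZVP//B3LYP-D3(BJ)/def2-SVP in the gas phase, and the low modes treated in that state give a barrier that comes to 31.6 kcal/mol in free energy (low modes after Grimme, 1 M) above the separated molecules at ωB97M-V/def2-TZVP//B3LYP-D3(BJ)/def2-SVP in the gas phase. At B3LYP-D3(BJ)/def2-SVP in the gas phase, free energy (harmonic, 1 M) in place of electronic energy raises the barrier, counted from the separated molecules, by 12.2 kcal/mol.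

The count can also start elsewhere, since the two partners form a complex at the reactant end of the path. From this zero the calculation has a barrier that comes to 24.7 kcal/mol in electronic energy above the complex of the two partners at ωB97M-V/def2-TZVP//B3LYP-D3(BJ)/def2-SVP in the gas phase. The matching free-energy figure is a barrier that comes to 25.8 kcal/mol in free energy (harmonic, 1 M) above the complex of the two partners at ωB97M-V/def2-TZVP//B3LYP-D3(BJ)/def2-SVP in the gas phase. Counted from the complex of the two partners the barrier in electronic energy at B3LYP-D3(BJ)/def2-SVP in the gas phase is 9.6 kcal/mol higher than counted from the separated molecules. The depth of the complex is no sharp number here: in a double-zeta basis close partners borrow each other's basis functions, and that lowers both the complex and the transition state by a few kcal/mol against the separated molecules.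

The path closes with a reaction energy that comes to -57.6 kcal/mol in electronic energy between the minima at the two ends of the path at B3LYP-D3(BJ)/def2-SVP in the gas phase. The step shows a reaction energy that comes to -59.7 kcal/mol in electronic energy between the minima at the two ends of the path at ωB97M-V/def2-TZVP//B3LYP-D3(BJ)/def2-SVP in the gas phase. Its two sides give a reaction energy that comes to -65.3 kcal/mol in electronic energy between the separate, relaxed molecules of the two sides at ωB97M-V/def2-TZVP//B3LYP-D3(BJ)/def2-SVP in the gas phase. The blind forecast of -56.0 kcal/mol for the reaction energy in electronic energy between the separate, relaxed molecules of the two sides at ωB97M-V/def2-TZVP//B3LYP-D3(BJ)/def2-SVP in the gas phase was 9.3 kcal/mol too high.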